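Exam question: for the step `COc1ccc([B@H-:8](C)[N+:9](C)=[CH2:7])cc1>>COc1ccc([B:8](C)[N:9](C)[CH3:7])cc1`, state where the transition state lies, how high the barrier is and how far the bonds have changed at that point.

At the reactant end of the path the atoms stand as in `COc1ccc([B@H-:8](C)[N+:9](C)=[CH2:7])cc1`. B8 has four different neighbours: H8, a methyl group, N9 and a benzene ring with a methoxy group in the para position. As drawn, B8 is a stereocentre and bears the formal negative charge. N9 carries a methyl group, B8 and a double bond to C7, and it bears the formal positive charge. C7 is a methylene end with three neighbours, namely N9 and its two hydrogens.

The step drawn here, read from left to right, is a hydride shift from boron to carbon in the Lewis adduct of a borane and an imine. The step starts from the Lewis adduct of the borane and the imine, and the B-N bond stays; the saddle point and the path are computed here for that adduct alone, in the gas phase.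

The drawn product is `COc1ccc([B:8](C)[N:9](C)[CH3:7])cc1`. There the former H8 stands on C7, which is now a methyl group with four neighbours. Boron has three neighbours, the stereocentre is gone, and neither formal charge remains. N9 has three neighbours on both sides of the arrow. The ring, the methoxy group and the methyl groups on boron and N9 appear unchanged. Reading the two sides against each other, one bond forms, H8-C7, and one breaks, B8-H8, and C7-N9 drops to a single bond.

What follows is electronic energy at B3LYP-D3(BJ)/def2-SVP in the gas phase, with each barrier counted from the minimum at the reactant end of the path, wherever nothing else is named. By bond order is meant the Wiberg bond order in the IAO basis.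

The two bonds to read along the path are B8-H8 and H8-C7. At 4% of the stretch of the path in which the bonds change, the electronic energy at B3LYP-D3(BJ)/def2-SVP in the gas phase is 27.4 kcal/mol above the minimum at the reactant end of the path, with H8-C7 at 2.10 Å (bond order 0.04), B8-H8 at 1.24 Å (0.87).

Where does the transition state lie? The transition state lies at 26% of the stretch of the path in which the bonds change.

What do H8-C7 and B8-H8 show there? At 26% of the stretch of the path in which the bonds change, the electronic energy at B3LYP-D3(BJ)/def2-SVP in the gas phase is 28.9 kcal/mol above the minimum at the reactant end of the path, with H8-C7 at 1.86 Å (bond order 0.13), B8-H8 at 1.27 Å (0.74).

How high is the climb? The calculation puts it at a barrier of 28.9 kcal/mol above the minimum at the reactant end of the path, in electronic energy at B3LYP-D3(BJ)/def2-SVP in the gas phase. Beside it stands a barrier of 28.1 kcal/mol above the minimum at the reactant end of the path, in electronic energy at ωB97M-V/def2-TZVP//B3LYP-D3(BJ)/def2-SVP in the gas phase.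

Is this transition state early or late? At the transition state the two forming and breaking bonds stand, on average, at 17% of their change in bond order; under 40% counts as early and over 60% as late, so it is early; the per cent of the stretch measures something else, the place on the way. The path has a single stage.

Now H8 is read once more, between C7 and B8. At 94% of the stretch of the path in which the bonds change, the electronic energy at B3LYP-D3(BJ)/def2-SVP in the gas phase is 3.3 kcal/mol above the minimum at the reactant end of the path, with H8-C7 at 1.12 Å (bond order 0.87), B8-H8 at 1.92 Å (0.06). From the point at 94% of that stretch the energy has 37.0 kcal/mol yet to fall to the minimum at the product end of the path. For the step as a whole, the calculation gives a reaction energy of -33.7 kcal/mol between the minima at the two ends of the path, in electronic energy at B3LYP-D3(BJ)/def2-SVP in the gas phase.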